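Frontier orbital energies open the reading of the step `c1csc([C:5]#[N+:4][O-:2])c1.C/[CH:6]=[CH:7]/C=O>>C[C@@H:6]1[O:2][N:4]=[C:5](c2cccs2)[C@H:7]1C=O`, in which partner A is `[O-:2][N+:4]#[C:5]c1cccs1`, which bears O2, N4 and C5, and partner B is `C/[CH:6]=[CH:7]/C=O`, which bears C6 and C7. Partner A has the HOMO of partner A at -6.3 eV at B3LYP-D3(BJ)/def2-SVP and the LUMO of partner A at -1.7 eV at B3LYP-D3(BJ)/def2-SVP. Partner B has the HOMO of partner B at -6.9 eV at B3LYP-D3(BJ)/def2-SVP and the LUMO of partner B at -1.7 eV at B3LYP-D3(BJ)/def2-SVP. Pairing each occupied orbital with the empty orbital of the other molecule gives two gaps, and the gap from the HOMO of partner B to the LUMO of partner A at B3LYP-D3(BJ)/def2-SVP, 5.2 eV, is larger than the gap from the HOMO of partner A to the LUMO of partner B at B3LYP-D3(BJ)/def2-SVP, 4.7 eV.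

The step drawn here, read from left to right, is a 1,3-dipolar cycloaddition of a nitrile oxide to an alkene.

The drawn structures show what has to change. In partner A, C5 is triply bonded to N4 and bears a thiophene ring, while N4 carries a formal positive charge and O2 a formal negative charge. In partner B, C6 bears a methyl group, C7 bears an aldehyde group, and the two carbons share a double bond. Two bonds form, C5-C7 and O2-C6, and they close a ring of five atoms: O2, N4, C5, C7 and C6. C7-C6 drops to a single bond. C5-N4 is drawn triple on the left and double on the right. Both substituents of partner B therefore stand on atoms that react.

How long is each new bond at the transition state, and how far has each come? There the reacting atoms form a ring of five atoms, and the carbonyl group on C7 is s-trans. The optimised saddle point has C5-C7 at 2.24 Å and O2-C6 at 2.17 Å at the transition state. The product end has a C5-C7 distance of 1.52 Å at the product end of the path and an O2-C6 distance of 1.46 Å.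

Bond orders are Wiberg bond orders in the IAO basis and charges are IAO charges, at B3LYP-D3(BJ)/def2-SVP. The saddle point carries C5-C7 with a bond order of 0.28 at the transition state and O2-C6 with a bond order of 0.28. The bonds already present in the reactants show C5-N4 with a bond order of 2.04, C7-C6 with a bond order of 1.50 and O2-N4 with a bond order of 1.37. In terms of progress, C5-C7 stands at 29% of its change in bond order, and O2-C6 stands at 30% of its change in bond order. O2-C6 and C5-C7 are about equally far along at the transition state, with a synchronicity of 0.98 at the transition state. This is an early transition state, and along the path the bonds change in one stage.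

Which partner gives electrons to the other at this point? The saddle point has a net charge of -0.01 e on partner A at the transition state and a net charge of 0.01 e on partner B at the transition state.

What does it cost to bend each partner into shape? Unless the sentence names something else, read every energy as free energy (harmonic, 1 M) at B3LYP-D3(BJ)/def2-TZVP on geometries from B3LYP-D3(BJ)/def2-SVP in the gas phase and every barrier as measured from the separated molecules. For the bending itself, the electronic distortion energy of partner B at B3LYP-D3(BJ)/def2-SVP in the gas phase, 5.7 kcal/mol, is smaller than that of partner A, 20.5 kcal/mol. Opposite this cost stands an electronic interaction energy of -20.6 kcal/mol between the two distorted partners at the transition state at B3LYP-D3(BJ)/def2-SVP in the gas phase.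

How high is the barrier? The calculation gives a barrier that comes to 20.8 kcal/mol in free energy (harmonic, 1 M) above the separated molecules at B3LYP-D3(BJ)/def2-TZVP//B3LYP-D3(BJ)/def2-SVP in the gas phase.

Where does the step end? The path closes at the ring product, with a reaction energy that comes to -19.6 kcal/mol in free energy (harmonic, 1 M) between the separate, relaxed molecules of the two sides at B3LYP-D3(BJ)/def2-TZVP//B3LYP-D3(BJ)/def2-SVP in the gas phase. For steps of this kind the more reliable ωB97M-V/def2-TZVP puts the reaction energy about 12 kcal/mol lower than B3LYP-D3(BJ)/def2-TZVP does, which would make it about -32 kcal/mol in free energy for this step.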